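`CCC[N+:9]([B-:2](F)(F)[CH2:6][CH:5]=[CH2:4])=[CH2:1]>>CCC[N:9]([B:2](F)F)[CH2:1][CH2:4][CH:5]=[CH2:6]`

`COC(=O)C[N+:9]([B-:2](F)(F)[CH2:6][CH:5]=[CH2:4])=[CH2:1]>>COC(=O)C[N:9]([B:2](F)F)[CH2:1][CH2:4][CH:5]=[CH2:6]`

As drawn, from left to right, either reaction is a transfer of the allyl group from boron to the imine carbon within the adduct of an allylborane with an imine, over a ring of six, giving an aminoborane.

What stays the same in the propyl member and the (methoxycarbonyl)methyl member is the reacting framework. Each molecule is a neutral adduct in which N9, formally positive, is joined by a double bond to the methylene carbon C1 and by a single bond to B2, formally negative. B2 also carries two fluorine atoms and the allyl group, bound through C6, with C5 next and the terminal methylene C4 double-bonded to C5. In both reactions the C4-C1 bond forms and the C6-B2 bond breaks. In the same step C4-C5 drops to a single bond, C5-C6 rises to a double bond and N9-C1 drops to a single bond. The one change between the members is the group on N9: a straight chain of three carbons in the propyl member, a methylene carrying the ester group in the (methoxycarbonyl)methyl member. N9 is one of the reacting atoms, and the group is attached directly to it; the group itself takes part in no drawn bond change. Each product is a neutral aminoborane: N9 carries its group, B2 with the two fluorine atoms, and C1, which heads a four-carbon chain ending in the C5-C6 double bond.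

Gaps of 1.0 kcal/mol or less are left uncalled; each structure is the one optimised at B3LYP-D3(BJ)/def2-SVP, whatever the level of its energy; the two barriers have the same kind of zero: the reactant at its lowest located minimum; electronic energy and the gas phase apply to every barrier here.

At M06-2X/def2-TZVP one finds a barrier of 14.4 kcal/mol for the propyl member and of 12.3 kcal/mol for the (methoxycarbonyl)methyl member; the gap is 2.1 kcal/mol, and the lower barrier is the (methoxycarbonyl)methyl member's.

At ωB97M-V/def2-TZVP the calculation gives 15.4 kcal/mol for the propyl member and 13.7 kcal/mol for the (methoxycarbonyl)methyl member; the gap is 1.7 kcal/mol, and the lower barrier is the (methoxycarbonyl)methyl member's.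

From M06-2X/def2-TZVP to ωB97M-V/def2-TZVP the propyl member's barrier moves by +1.0 kcal/mol and the (methoxycarbonyl)methyl member's by +1.4 kcal/mol: the gap (the (methoxycarbonyl)methyl member's barrier less the propyl member's) goes from -2.1 kcal/mol to -1.7 kcal/mol and so moves by 0.4 kcal/mol.

Among 182 counted pairs that 134 reactions of the class form, the sizes of the moves have these medians: 0.9 kcal/mol for a barrier, 0.2 kcal/mol for a gap; for eight of ten gaps the move is 0.4 kcal/mol or less; of the 130 pairs with a called gap at M06-2X/def2-TZVP the order is the same at ωB97M-V/def2-TZVP for 127, the other way round for none and too close to call for 3; this pair is one of those counted.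

When a further pair of the class is taken up, the gap at M06-2X/def2-TZVP stands for the gap at ωB97M-V/def2-TZVP, give or take 0.4 kcal/mol in eight cases of ten; a single barrier is another matter: its median move, 0.9 kcal/mol, is at least twice the gap's, 0.2 kcal/mol; these numbers leave aside how near either level comes to the truth.

For this pair the gap's move is 0.4 kcal/mol: within the 0.4 kcal/mol that covers eight cases of ten; the order of the two holds, with the (methoxycarbonyl)methyl member the lower at M06-2X/def2-TZVP as at ωB97M-V/def2-TZVP.

How often such an estimate holds was counted on some computed cases of the class; for further cases it may hold less often.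

The members are compared by their boat transition states, and the chair ones are left out.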